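On seeing the two structures, the forecaster thought of a cycloaddition in which a linear three-atom unit adds across a terminal alkene. The drawn molecules set the frame: partner A is `[O-:6][N+:5]#[C:7]C1CC1`, which bears N5, O6 and C7, and partner B is `[CH2:9]=[CH:3]COC`, which bears C3 and C9. In partner A a cyclopropyl ring hangs on C7, and C7, N5 and O6 stand in a row. In partner B the methoxymethyl group sits on C3, while C9 is the unsubstituted methylene end. C7-C9 forms and O6-C3 forms, so a ring of five atoms closes, and the product is `COC[C@@H]1CC(C2CC2)=NO1`.

What should the two new bonds look like at the saddle point? The forecaster reasoned that the carbon end of the three-atom unit would interact more strongly with the terminal alkene carbon. It therefore expected the carbon-carbon contact to be the shorter one and the carbon-oxygen contact the longer one. Both contacts were expected to stay long against their final values, since the forecaster pictured a linear unit that would have to bend while the alkene carbons would have to pyramidalize.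

Where along the path should the saddle point lie? The forecaster argued that turning these two molecules into a stable ring should release much energy. That release, it reasoned, would push the transition state toward the reactant side, and an early one was expected.

How high should the climb be? The forecaster assumed that the cyclopropyl group would stabilize the three-atom unit slightly and would raise the barrier marginally. The methoxymethyl group, in the forecaster's view, would change little. From such considerations it guessed a value for the climb from the separated molecules.

Now the geometry of the optimised saddle point, bond by bond. For the carbon-carbon contact the calculation finds a C7-C9 distance of 2.21 Å at the transition state, against a C7-C9 distance of 1.51 Å at the product end of the path. On that contact, the blind forecast of 2.20 Å for C7-C9 at the transition state was 0.01 Å too short, which counts as a hit.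

The carbon-oxygen contact comes next. The saddle point shows an O6-C3 distance of 2.35 Å, and the closed ring ends with an O6-C3 distance of 1.45 Å at the product end of the path. The blind forecast of 2.50 Å for O6-C3 at the transition state was 0.15 Å too long, which counts as a hit.

How far have the bonds changed at this point? A convention is needed for that question: charges are IAO charges and bond orders are Wiberg bond orders in the IAO basis, at B3LYP-D3(BJ)/def2-SVP. By this count C7-C9 has made 29% of its change in bond order at the transition state, and O6-C3 has made 22% of its change in bond order. The mean is also available: on average the two forming bonds stand at 26% of their change in bond order. The bonds inside the two partners have C7-N5 with a bond order of 2.10, C9-C3 with a bond order of 1.66 and O6-N5 with a bond order of 1.40. As to the position of the saddle point on the path, the blind forecast that the transition state would be early holds: this is an early transition state.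

What does reaching this shape cost each partner? Energies need their own convention: the level is ωB97M-V/def2-TZVP//B3LYP-D3(BJ)/def2-SVP in the gas phase and the energies are given in electronic energy with zero-point energy, unless something else is named; a barrier is counted from the separated molecules. Splitting the climb into parts, the 17.3 kcal/mol of electronic energy to distort partner A, the 4.2 kcal/mol of electronic energy to distort partner B and the electronic interaction energy of -13.3 kcal/mol between them add up to the barrier of 8.2 kcal/mol in electronic energy above the separated molecules at B3LYP-D3(BJ)/def2-SVP in the gas phase.

The energy of the whole step is the next question. The ring closure comes with a reaction energy of -46.6 kcal/mol in electronic energy with zero-point energy between the separate, relaxed molecules of the two sides at ωB97M-V/def2-TZVP//B3LYP-D3(BJ)/def2-SVP in the gas phase.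

The last question is the height of the climb itself. The computed answer is a 13.5 kcal/mol barrier in electronic energy with zero-point energy above the separated molecules at ωB97M-V/def2-TZVP//B3LYP-D3(BJ)/def2-SVP in the gas phase. Set against that height, the blind forecast of 12.0 kcal/mol for the barrier in electronic energy with zero-point energy above the separated molecules at ωB97M-V/def2-TZVP//B3LYP-D3(BJ)/def2-SVP in the gas phase was 1.5 kcal/mol too low, which counts as a hit.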